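In the reaction `[CH:1]#[N+:3][NH-:2].FC(F)(F)[C:9]#[N:4]>>FC(F)(F)[c:9]1[nH:2][n:3][cH:1][n:4]1`, C9 carries a trifluoromethyl group and is triple-bonded to N4, whereas the reacting ends of the other molecule each carry one hydrogen: C1 at its carbon end and N2 at its nitrogen end. That molecule is a chain of three atoms: C1 is triple-bonded to N3, which has a formal positive charge, and N3 is singly bonded to N2, which has a formal negative charge. Its partner is trifluoroacetonitrile, a cyano group attached to a trifluoromethyl carbon. The two ends of the chain add across the cyano group: C1-N4 forms between the carbon end and the cyano nitrogen, and N2-C9 forms between the nitrogen end and the cyano carbon. In the same step, C1-N3 and N4-C9, both triple as drawn, each drop to a double bond. The product contains a new five-membered ring with no formal charges, and C9 now bears the trifluoromethyl group, N2 and C1 one hydrogen each. For this reaction's class there is a card (the numbers of one class's reactions, counted together), made from 55 reactions that we computed ourselves; as drawn, each is a 1,3-dipolar cycloaddition of a nitrile imine to a nitrile; these reactions all pair a nitrile imine with a nitrile whose cyano group stands on a saturated carbon or an aromatic ring, a cyanoformate ester, a carbamoyl cyanide, a sulfonyl cyanide, or an N,N-disubstituted cyanamide. All energies here are electronic, at ωB97M-V/def2-TZVP//B3LYP-D3(BJ)/def2-SVP in the gas phase, and a barrier is measured from the separated molecules. Half of the card's barriers lie under 5.7 kcal/mol, half over it; the middle eight tenths reach from 2.1 kcal/mol to 8.5 kcal/mol. Tried on its own members, each left out in turn, the median of the others misses the calculated barrier by 2.3 kcal/mol on the mean; 47% of these estimates lie within two kcal/mol. The card's estimate for this reaction, made without it, comes to 5.8 kcal/mol. 3.6 kcal/mol is the barrier from this reaction's own calculation. Held against the range that eight in ten of the card's barriers fill, this barrier lies inside it. The estimate came out 2.2 kcal/mol too high, a miss about as large as the card's mean error of 2.3 kcal/mol. At the saddle point, eight of ten of the card's reactions show C1-N4 at 1.96 Å to 2.38 Å; estimate 2.11 Å, calculation 2.32 Å; eight of ten of the card's reactions show N2-C9 at 2.14 Å to 2.70 Å; estimate 2.34 Å, calculation 2.13 Å. Of the two forming bonds the estimate makes N2-C9 the longer; in the calculation it is C1-N4: the wrong way round.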